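`C[SiH:3](C)[O:7]/[CH:1]=[CH:9]\[CH:6]=[N:5]\c1ccoc1`

Two bonds to track, N5-Si3 to make and O7-Si3 to break, in `C[SiH:3](C)[O:7]/[CH:1]=[CH:9]\[CH:6]=[N:5]\c1ccoc1>>C[SiH:3](C)[N:5](c1ccoc1)/[CH:6]=[CH:9]\[CH:1]=[O:7]`. The step drawn here, read from left to right, is a 1,5-shift of a silyl group from oxygen to nitrogen.

Left side: one open chain. Si3 carries two methyl groups and a hydrogen, and its fourth bond goes to O7. O7 is attached to C1, and C1 is double-bonded to C9. C9 is singly bonded to C6, and C6 is double-bonded to N5, an imine nitrogen. N5 bears a furan ring, attached through a ring carbon one atom removed from the carbon next to the ring oxygen. O7 has two neighbours, Si3 and C1; N5 has two as well, C6 and the furan carbon.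

Right side: again one open chain, now with the silyl group on nitrogen. N5 has three neighbours, Si3, C6 and the furan carbon, and no double bond. O7 is now a terminal carbonyl oxygen with C1 as its only neighbour, and C1 is an aldehyde carbon. C6-C9 rises to a double bond, and C1-O7 rises to a double bond. N5-C6 drops to a single bond, and C9-C1 drops to a single bond.

Electronic energies in the gas phase are used throughout; reaction energies are differences between the reactant and the product, each at its lowest located minimum; the two levels differ in how the energy is computed, not in the structures: the geometries are those of B3LYP-D3(BJ)/def2-SVP. At B3LYP-D3(BJ)/def2-SVP this step's reaction energy is 2.3 kcal/mol; at B3LYP-D3(BJ)/def2-TZVP it is 3.6 kcal/mol; the shift is +1.3 kcal/mol. In this class, with 38 steps counted, the shift has a median of +1.5 kcal/mol, eight of ten from +1.1 kcal/mol to +2.2 kcal/mol; this step is among those counted and lies inside that span. With a further step of this class in hand, its reaction energy at B3LYP-D3(BJ)/def2-SVP plus 1.5 kcal/mol stands for the one at B3LYP-D3(BJ)/def2-TZVP, usually to within 0.7 kcal/mol (how far that span reaches from its median); it is the shift's spread that the margin measures: how near either level comes to the true value is another matter. Worked on this step, 2.3 kcal/mol plus 1.5 kcal/mol makes 3.8 kcal/mol; the calculation at B3LYP-D3(BJ)/def2-TZVP has 3.6 kcal/mol; the difference, 0.2 kcal/mol, is inside the margin; the rule aside, 1.3 kcal/mol separates the value at B3LYP-D3(BJ)/def2-SVP from the value at B3LYP-D3(BJ)/def2-TZVP.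

How often such an estimate holds was counted on some computed cases of the class; for further cases it may hold less often.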